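The labelled atoms in `N[C:2](=O)[O:8]O.N[C:4](O)=[O:7]>>N[C@:4](O)([O:7][C:2](N)=O)[O:8]O` mark every bond that has to be made or broken. In this step, as in every member of its class, two carbon-oxygen bonds form, a carbon-oxygen bond breaks and a carbon-oxygen double bond becomes a single bond; the members are steps that start from two molecules, all from a public data set and recomputed here. Membership goes by the changing bonds and by which of them share an atom, not by what else the molecules bear; the largest member has 10 non-hydrogen atoms.

O8-C4 and C2-O7 are the bonds to make, C2-O8 is the bond to break, and C4-O7 drops to a single bond. One molecule, `N[C:2](=O)[O:8]O`, is the peroxy acid of carbamic acid: C2 bears an amino group, a carbonyl oxygen and O8, and O8 is joined to a second oxygen that ends in a hydrogen. The other molecule, `N[C:4](=[O:7])O`, is carbamic acid itself: C4 bears an amino group, a hydroxyl group and O7, which is its carbonyl oxygen. Both molecules are neutral as drawn. O8 leaves C2 for C4 and takes its hydroxyl oxygen along, while O7 stays on C4 and picks up C2 as a second neighbour. At the saddle point the reacting atoms form a ring of four atoms: C2, O7, C4 and O8. In the product, `N[C:2](=O)[O:7][C@:4](N)(O)[O:8]O`, O7 bridges C2 and C4, and C4 is a stereocentre bearing an amino group, a hydroxyl group, O7 and the peroxy oxygen O8.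

Geometries from B3LYP-D3(BJ)/def2-SVP; on them electronic energies in the gas phase, barriers from the separated molecules. The barrier of this step: 44.4 kcal/mol at B3LYP/def2-SVP; 38.7 kcal/mol at B3LYP-D3(BJ)/def2-SVP; the move, -5.7 kcal/mol. That move has a median of -4.5 kcal/mol in its class (102 steps computed alike) and runs from -6.0 kcal/mol to -3.7 kcal/mol in eight of ten: this step lies inside that span. Take the barrier at B3LYP/def2-SVP of a next step computed alike and add the median of its class; the barrier at B3LYP-D3(BJ)/def2-SVP should lie within 1.5 kcal/mol of that: the sum lay that near in eight of ten or more of the steps counted. Taken as it is, this step's barrier at B3LYP/def2-SVP misses the one at B3LYP-D3(BJ)/def2-SVP by 5.7 kcal/mol; adding the median gives 39.9 kcal/mol and leaves 1.2 kcal/mol: within the allowance. This step is itself among the 102 steps counted.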